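`C/[CH:3]=[CH:6]/[CH2:1][CH2:5]/[CH:4]=[CH:2]/C(N)=O>>C[C@@H:3]([CH:6]=[CH2:1])[C@@H:2](C(N)=O)[CH:4]=[CH2:5]`

`C/[CH:3]=[CH:6]/[CH2:1][CH2:5]/[CH:4]=[CH:2]/Cl>>C[C@@H:3]([CH:6]=[CH2:1])[C@@H:2](Cl)[CH:4]=[CH2:5]`

The two reactions drawn here belong to one class: read from left to right, each is a Cope rearrangement.

The carbamoyl member and the chloro member share one carbon frame. In each reactant the atoms C3, C6, C1, C5, C4 and C2 form an open chain of six carbons, with a double bond between C3 and C6 at one end, a double bond between C4 and C2 at the other, and the single bond C1-C5 in the middle. A methyl group stands on C3 in both. In the same step, in both reactions, a new bond C3-C2 forms between the two ends of the chain and C1-C5 breaks. C3-C6 and C4-C2 each drop to a single bond, while C6-C1 and C5-C4 each rise to a double bond. The one group changed is the group on C2: the carbamoyl member carries a carbamoyl group there, the chloro member a chlorine atom. That group therefore sits directly on a reacting atom, one that gains a bond. In each product C3 and C2 are joined and each bears a vinyl group: C3 also holds the methyl group, and C2 holds the changed group. Both atoms are drawn as stereocentres of defined configuration.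

Two barriers that lie 1.0 kcal/mol or less apart count as too close to call; for either member a barrier is the height above the reactant at its lowest located minimum; the kind of energy and the medium stay the same throughout: electronic energy, in the gas phase; one set of geometries, from B3LYP-D3(BJ)/def2-SVP, serves both levels.

The carbamoyl member comes to a barrier of 37.8 kcal/mol at B3LYP/def2-SVP, the chloro member to one of 38.3 kcal/mol; at 0.5 kcal/mol apart the two are too close to call.

The carbamoyl member's barrier stands at 32.1 kcal/mol and the chloro member's at 33.4 kcal/mol at B3LYP-D3(BJ)/def2-SVP, a gap of 1.3 kcal/mol with the carbamoyl member as the lower.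

Going from B3LYP/def2-SVP to B3LYP-D3(BJ)/def2-SVP, the barrier of the carbamoyl member moves by -5.7 kcal/mol, that of the chloro member by -4.9 kcal/mol; the gap between the two, counted as the chloro member's barrier less the carbamoyl member's, changes from +0.5 kcal/mol to +1.3 kcal/mol, by 0.8 kcal/mol.

Over 249 counted pairs, made of 192 reactions of this class, a single barrier moves by a median of 2.7 kcal/mol, the gap of a pair by a median of 0.5 kcal/mol, signs left aside; eight of ten gaps stay within 0.9 kcal/mol; of the 152 pairs whose gap is called at B3LYP/def2-SVP, the order at B3LYP-D3(BJ)/def2-SVP is the same in 130, the reverse in 1 and too close to call in 21; the count takes in this pair too.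

With a further pair of the class in view, take the gap at B3LYP/def2-SVP as the estimate of the gap at B3LYP-D3(BJ)/def2-SVP, usually to within 0.9 kcal/mol; the barriers themselves move at least twice as far: 2.7 kcal/mol in the median against 0.5 kcal/mol; how true either level is lies outside these numbers.

The gap of this pair moves by 0.8 kcal/mol, which lies within the 0.9 kcal/mol that covers eight cases of ten; too close to call at B3LYP/def2-SVP, the pair's order is called at B3LYP-D3(BJ)/def2-SVP: the carbamoyl member has the lower barrier.

How often such an estimate holds was counted on some computed cases of the class; for further cases it may hold less often.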